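Look at the bonds to make and break in `O=CC[S:2][O:1][CH2:8][C:6]#[CH:7]>>O=CC[S@@:2]([CH:7]=[C:6]=[CH2:8])=[O:1]`: C7-S2 forms and C8-O1 breaks. As drawn, from left to right, this step is a [2,3]-sigmatropic rearrangement of a propargylic sulfenate to an allenyl sulfoxide. What exactly is the reactant? Take `[CH:7]#[C:6][CH2:8][O:1][S:2]CC=O` and read it from the aldehyde end: the aldehyde carbon, a methylene carbon, then S2. That sulfur carries two single bonds, one to the methylene carbon and one to O1. O1 in turn bears C8, a second methylene carbon, and C8 is joined by a single bond to C6. C6 and C7 share a triple bond, and C7, at the end of the chain, carries one hydrogen. Which atoms react? You have five of them: S2, O1, C8, C6 and C7. At the saddle point these reacting atoms form a ring of five atoms. What about the aldehyde group and the methylene carbon on S2? They are outside the reacting atoms, and none of their bonds changes. No hydrogen changes its place either: C8 keeps its two hydrogens and C7 keeps its one. And what is new in the product, `[CH2:8]=[C:6]=[CH:7][S@@:2](=[O:1])CC=O`? O1-S2 rises to a double bond, and S2 now bears C7 through the new bond. C6-C8 rises to a double bond, and C7-C6 goes from a triple bond to a double bond, so C7, C6 and C8 make up an allene that ends in a methylene carbon at C8. S2 is also drawn with one definite configuration, and the reactant has no such centre as drawn. The geometries come from B3LYP-D3(BJ)/def2-SVP; the barriers, electronic energies in the gas phase, count from the reactant at its lowest located minimum. This step's barrier is 23.3 kcal/mol at B3LYP-D3(BJ)/def2-SVP and 25.4 kcal/mol at ωB97M-V/def2-TZVP: it moves by +2.1 kcal/mol. In its class, 65 steps computed alike, the same change comes to +1.4 kcal/mol in the median and to between 0.0 kcal/mol and +2.8 kcal/mol in eight of ten: this step lies inside that span. Add the class's median to a barrier at B3LYP-D3(BJ)/def2-SVP: in eight of ten or more of these steps the sum lay within 1.4 kcal/mol of the barrier at ωB97M-V/def2-TZVP; on a next step of the class allow for as much. For this step too the sum came within the allowance: 24.7 kcal/mol, 0.7 kcal/mol from its barrier at ωB97M-V/def2-TZVP; without the median added the miss is 2.1 kcal/mol; this step is one of the 65 steps counted.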